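Begin with what the drawing shows: `Clc1ccc([CH:2]=[N+:3]=[N-:6])cc1.c1coc([C:8]#[CH:4])n1>>Clc1ccc([C@@H:2]2[N:3]=[N:6][CH:4]=[C:8]2c2ncco2)cc1`. The diazo carbon C2 of `[N-:6]=[N+:3]=[CH:2]c1ccc(Cl)cc1` carries a hydrogen and a chlorophenyl ring, and this partner is the same in both members. The alkyne end C4 carries a hydrogen. The group that varies sits directly on C8, an atom that gains a bond. In the oxazol-2-yl member, the ring carbon bound to C8 lies between an oxygen and a nitrogen. In the 2-furyl member, `[CH:4]#[C:8]c1ccco1`, that ring carbon lies between an oxygen and a carbon. Two bonds form, C2-C8 and N6-C4, and a ring of five atoms closes.

What should this swap do, judged from the structures alone? The forecaster reasoned that the difference would be electronic. It expected the oxygen of the 2-furyl ring to donate into the triple bond and to raise the empty orbital of the alkyne. The forecaster thought the oxazol-2-yl ring would lower that orbital and would accept charge as C2-C8 formed. The forecaster concluded that the oxazol-2-yl alkyne would have the lower barrier. It also guessed a figure for the gap, since one ring swapped for another should shift the orbital energies only moderately.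

What follows is electronic energy at ωB97M-V/def2-TZVP on geometries from B3LYP-D3(BJ)/def2-SVP in the gas phase, with each barrier counted from the separated molecules, wherever nothing else is named. On the direction of the change: the blind forecast that the oxazol-2-yl member would have the lower barrier holds: the barrier in electronic energy above the separated molecules at ωB97M-V/def2-TZVP//B3LYP-D3(BJ)/def2-SVP in the gas phase for the 2-furyl member, 13.7 kcal/mol, is higher than that for the oxazol-2-yl member, 10.8 kcal/mol. The blind forecast of 1.5 kcal/mol for the gap by which the oxazol-2-yl member would lie below the other, both barriers taken in electronic energy above the separated molecules at ωB97M-V/def2-TZVP//B3LYP-D3(BJ)/def2-SVP in the gas phase, came out 1.4 kcal/mol too small, which counts as a hit. How far apart do the two barriers stand, then? The barrier in electronic energy above the separated molecules at ωB97M-V/def2-TZVP//B3LYP-D3(BJ)/def2-SVP in the gas phase of the 2-furyl member lies 2.9 kcal/mol above that of the oxazol-2-yl member.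

A barrier alone leaves the bonds unseen, and a sceptic needs a measure for them: by bond order is meant the Wiberg bond order in the IAO basis, at B3LYP-D3(BJ)/def2-SVP. How far have the two forming bonds come in each member, and how evenly? The two members are about the same in the mean share of their change in bond order that the two forming bonds have made, the share of its change in bond order that C2-C8 has made, the share of its change in bond order that N6-C4 has made and the synchronicity, all at the transition state. Where on the path does the saddle point sit? The transition state is early in both members. And how do the two forming bonds stand in the 2-furyl member? At the transition state of the 2-furyl member, C2-C8 and N6-C4 are about equally far along.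

Where does the step end? The reaction energy in electronic energy between the separate, relaxed molecules of the two sides at ωB97M-V/def2-TZVP//B3LYP-D3(BJ)/def2-SVP in the gas phase for the oxazol-2-yl member, -57.8 kcal/mol, is lower than that for the 2-furyl member, -56.4 kcal/mol. One question remains: what do the two barriers look like on the method that supplied the geometries? There, the barrier in electronic energy above the separated molecules at B3LYP-D3(BJ)/def2-SVP in the gas phase for the 2-furyl member, 10.1 kcal/mol, is higher than that for the oxazol-2-yl member, 7.3 kcal/mol.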